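Start with the drawing and the groups on it: `C[N+:9]([C-:4](c1cccc(F)c1)[CH:6]=[CH2:5])=[CH2:8]>>C[N:9]1[C:4](c2cccc(F)c2)=[CH:6][CH2:5][CH2:8]1`. As drawn, from left to right, this step is a 1,5-electrocyclisation of a C-vinyl azomethine ylide.

On the left, N9 carries a formal plus charge and three substituents: a methyl group, the methylene end C8 joined by a double bond, and C4 joined by a single bond. C4 carries the formal minus charge. It has no hydrogen; its other two partners are the fluorophenyl ring, with fluorine at a meta position, and the vinyl group, whose inner carbon is C6 and whose terminal methylene is C5. So the chain of heavy atoms runs C8, N9, C4, C6, C5, with a methylene at each end. C8 and C5 each hold two hydrogens, and C6 holds one. The methyl group on N9 and the fluorophenyl ring on C4 are substituents on that chain, and no bond of either changes.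

From left to right, the two methylene ends join: C8-C5 forms, the one new bond of the step, and no bond breaks. The remaining changes are changes of order along the chain. N9-C8 drops to a single bond. C6-C5 drops to a single bond. C4-C6 rises to a double bond. The formal charges on N9 and C4 are gone from the drawing on the right.

The product is a neutral five-membered ring of N9, C4, C6, C5 and C8, with its one double bond between C4 and C6. N9 keeps the methyl group, C4 keeps the fluorophenyl ring, and C5 and C8 are now both ring methylenes.

Barriers from the reactant at its lowest located minimum, in electronic energy, in the gas phase, on geometries optimised at B3LYP-D3(BJ)/def2-SVP. This step's barrier reads 11.1 kcal/mol at M06-2X/def2-TZVP and 9.0 kcal/mol at ωB97M-V/def2-TZVP, a move by -2.1 kcal/mol. Among the 93 steps of its class computed alike the median move is -1.6 kcal/mol; between -2.4 kcal/mol and -1.4 kcal/mol lie eight of ten: this step lies inside that span. For a next step of this class computed alike: add the class's median to the barrier at M06-2X/def2-TZVP and allow for 0.8 kcal/mol: in eight of ten or more of these steps the sum lay that near the barrier at ωB97M-V/def2-TZVP. This step's own sum, 9.5 kcal/mol, misses its barrier at ωB97M-V/def2-TZVP by 0.5 kcal/mol: within the allowance; taken as it is, the barrier at M06-2X/def2-TZVP misses that at ωB97M-V/def2-TZVP by 2.1 kcal/mol; this step is itself among the 93 steps counted.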